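`C=C[N:1]=[N+:2]=[N-:6].CC(=O)OC[C:7]1=[CH:3]CCC1`

Let us begin at the board with the ring of five atoms in which the bonds change: N1, N2 and N6 from the azide chain, C7 and C3 from the alkene. We write the whole step out: `C=C[N:1]=[N+:2]=[N-:6].CC(=O)OC[C:7]1=[CH:3]CCC1>>C=C[N:1]1[N:2]=[N:6][C@@:7]2(COC(C)=O)CCC[C@@H:3]12`. The step drawn here, read from left to right, is a 1,3-dipolar cycloaddition of an azide to an alkene.

Now we read the left side slowly. N1 carries the vinyl group and stands at one end of the chain; N2 in the middle has a formal positive charge and is bonded only to N1 and N6; N6 at the far end has a formal negative charge. In the other molecule, C3 and C7 are the two doubly bonded atoms of a five-membered carbocycle. C3 carries a hydrogen. C7 carries the side chain with the ester group and has no hydrogen of its own.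

Then the right side. Two bonds form: N1-C3 and N6-C7. The right side holds a new ring of five atoms, with three nitrogens in a row. C3 is joined to C7, so the new ring shares that bond with the carbocycle. C3-C7 drops to a single bond, and N1-N2 drops to a single bond as well. N2-N6 is drawn double on both sides, and the vinyl group stays on N1.

To read the path, we fix two conventions. For all that comes, unless the sentence names something else, read every energy as electronic energy at B3LYP-D3(BJ)/def2-SVP in the gas phase and every barrier as measured from the complex of the two partners. Further, by bond order is meant the Wiberg bond order in the IAO basis.

We put our eyes on the two pairs of atoms, N1 with C3 and N6 with C7. How long are N1-C3 and N6-C7 near the start of the stretch, and at what energy do they stand there? 2% into the stretch of the path in which the bonds change, the electronic energy at B3LYP-D3(BJ)/def2-SVP in the gas phase stands at 9.2 kcal/mol above the complex of the two partners; N1-C3 is 2.53 Å long (bond order 0.06), N6-C7 is 2.61 Å long (0.05).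

Where does the transition state lie? 39% into that stretch the energy stands at 15.6 kcal/mol; N1-C3 is 2.22 Å long (bond order 0.28), N6-C7 is 2.19 Å long (0.31).

From the point at 39% of that stretch the energy has 43.3 kcal/mol yet to fall to the minimum at the product end of the path. The step as a whole has a -27.7 kcal/mol reaction energy at B3LYP-D3(BJ)/def2-SVP in the gas phase, in electronic energy, between the minima at the two ends of the path.

How high is the barrier that the two partners have to pass? The calculation gives a 15.6 kcal/mol barrier at B3LYP-D3(BJ)/def2-SVP in the gas phase, in electronic energy, above the complex of the two partners. Right beside it stands a 21.0 kcal/mol barrier at ωB97M-V/def2-TZVP//B3LYP-D3(BJ)/def2-SVP in the gas phase, in electronic energy, above the complex of the two partners.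

How far have the bond changes come at the transition state? Judged by how far the bond changes have come at the transition state, 31% on average (under 40% early, over 60% late), the transition state is early; the per cent of the stretch says where it lies on the way, which is another measure.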